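The bicyclic lactone on the left of `COC(=O)[C:5]1=[C:4](C(F)(F)F)[C@H:2]2[C:7](Cl)=[CH:10][C@@H:9]1[C:6](=O)[O:3]2>>O=[C:6]=[O:3].COC(=O)[c:5]1[cH:9][cH:10][c:7](Cl)[cH:2][c:4]1C(F)(F)F` has C2 and C9 as its bridgehead carbons. C2 carries the ring oxygen O3 and stands next to C4, which bears the trifluoromethyl group, and next to C7, which bears the chlorine. C9 carries the carbonyl carbon C6 and stands next to C5, which bears the ester group, and next to the CH carbon C10. In the carbocycle, C5-C4 and C7-C10 are drawn as double bonds. Two bonds break, C9-C6 and C2-O3, so C6 and O3 leave as carbon dioxide and the carbocycle remains as a benzene ring. As drawn, from left to right, this step is a retro-Diels-Alder loss of carbon dioxide from the bicyclic adduct of a 2-pyrone and an alkyne.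

From the structures, the step should be strongly exothermic because a benzene ring and a very stable linear carbon dioxide molecule would both form. The ester group on C5, the trifluoromethyl group on C4 and the chlorine on C7 should not hinder this. The forecaster reasoned that so large a driving force should place the transition state early, with both breaking bonds stretched moderately. It expected a barrier like those of thermal extrusions that run on mild heating. The forecaster judged C2-O3 to be the weaker bond, polarized toward oxygen, and expected it to lengthen first; it expected C9-C6 to lag, since that carbon-carbon bond should be stronger and negative charge would otherwise need to build at C9. It expected one concerted passage through a single transition state, with no intermediate.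

Along the path, energies are given in electronic energy at B3LYP-D3(BJ)/def2-SVP in the gas phase, unless something else is named, and a barrier is counted from the minimum at the reactant end of the path. Bond orders are Wiberg bond orders in the IAO basis.

Where on the path does the transition state lie? The transition state comes at 36% of the stretch of the path in which the bonds change. The bonds to look at are C9-C6 and C2-O3: at 36% of the stretch of the path in which the bonds change the electronic energy at B3LYP-D3(BJ)/def2-SVP in the gas phase is 17.1 kcal/mol above the minimum at the reactant end of the path, with C9-C6 at 1.79 Å (bond order 0.60), C2-O3 at 1.89 Å (0.47). On the position of this saddle point, the blind forecast that the transition state would be early does not hold: judged by how far the bond changes have come at the transition state, 41% on average (under 40% early, over 60% late), the transition state is central; the per cent of the stretch says where it lies on the way, which is another measure. The saddle point carries a 21.9 kcal/mol barrier in electronic energy above the minimum at the reactant end of the path at ωB97M-V/def2-TZVP//B3LYP-D3(BJ)/def2-SVP in the gas phase. The path itself has a 17.1 kcal/mol barrier in electronic energy above the minimum at the reactant end of the path at B3LYP-D3(BJ)/def2-SVP in the gas phase. The blind forecast of 26.0 kcal/mol for the barrier in electronic energy above the minimum at the reactant end of the path at B3LYP-D3(BJ)/def2-SVP in the gas phase lies 8.9 kcal/mol over the calculated value.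

Do C2-O3 and C9-C6 change together or one after the other? C2-O3 reaches half of its change at 37% of the stretch of the path in which the bonds change, and C9-C6 reaches half of its change at 48% of that stretch. The blind forecast that C2-O3 would change before C9-C6 along the path has the numbers leaning its way: they put C2-O3 ahead, though not by enough on every measure for a firm call. The forecast that the path would run in one stage holds: the path runs in one stage.

Then the bonds to look at are again C9-C6 and C2-O3: at 97% of the stretch of the path in which the bonds change the electronic energy at B3LYP-D3(BJ)/def2-SVP in the gas phase is 22.2 kcal/mol below the minimum at the reactant end of the path, with C9-C6 at 2.37 Å (bond order 0.07), C2-O3 at 2.31 Å (0.03). The point at 97% of that stretch is not the path's end: its energy stands 31.9 kcal/mol above the minimum at the product end of the path. The step has a reaction energy of -54.1 kcal/mol in electronic energy between the minima at the two ends of the path at B3LYP-D3(BJ)/def2-SVP in the gas phase.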